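In `C[CH:6](C(O)(O)[C:8](O)=[O:3])[OH:5]>>C[C:6](C(O)(O)[CH:8](O)[OH:3])=[O:5]`, the bonds to be made are C8-H6 and O3-H5, and the bonds to be broken are C6-H6 and O5-H5. The class of this step gathers steps that start from one molecule, drawn from two public data sets and recomputed alike, in each of which, as here, a carbon-hydrogen bond forms, a hydrogen-oxygen bond forms, a carbon-hydrogen bond breaks, a hydrogen-oxygen bond breaks, a carbon-oxygen single bond becomes a double bond and a carbon-oxygen double bond becomes a single bond. The class takes in which changing bonds share an atom and leaves out all else in a structure; in size the members go up to 10 non-hydrogen atoms.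

The reactant, `C[CH:6]([OH:5])C(O)(O)[C:8](=[O:3])O`, is a carboxylic acid on a chain of four carbons. C8 is the acid carbon: it carries a double bond to O3 and a hydroxyl group. An unlabelled carbon bearing two hydroxyl groups of its own links C8 to C6. C6 carries H6, the hydroxyl group O5-H5 and the methyl group that ends the chain. Within the one molecule, H6 leaves C6 for C8 and H5 leaves O5 for O3. C6-O5 rises to a double bond and C8-O3 drops to a single bond. At the saddle point the reacting atoms C6, H6, C8, O3, H5 and O5 form a ring of six atoms. The product, `C[C:6](=[O:5])C(O)(O)[CH:8](O)[OH:3]`, is a ketone at C6, with O5 doubly bonded there and no hydrogen left on that carbon; C8 now bears the former H6, the hydroxyl group O3-H5 and a second hydroxyl group.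

Barriers from the minimum at the reactant end of the path, in electronic energy, in the gas phase, on geometries optimised at B3LYP-D3(BJ)/def2-SVP. From B3LYP-D3(BJ)/def2-SVP to ωB97M-V/def2-TZVP this step's barrier goes from 67.0 kcal/mol to 70.5 kcal/mol: by +3.5 kcal/mol. Its class, 80 steps computed alike, has a median of +3.2 kcal/mol for that change, with eight of ten from +1.9 kcal/mol to +5.4 kcal/mol: this step lies inside that span. For a next step of this class computed alike, add the class's median to its barrier at B3LYP-D3(BJ)/def2-SVP and allow 2.2 kcal/mol either way for the barrier at ωB97M-V/def2-TZVP: the sum lay that near in eight of ten or more of the steps counted. For this step the sum of 67.0 kcal/mol and the median is 70.2 kcal/mol; the barrier at ωB97M-V/def2-TZVP is 70.5 kcal/mol, 0.3 kcal/mol away, within the allowance; without the median the distance is 3.5 kcal/mol. The 80 steps counted include this step.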